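`COC(OC)[C@@H:7]([CH:1]=[CH2:5])[O:4][C:8](C)=[CH2:9]`

Two bonds define this step: C9-C5 forms and O4-C7 breaks. In the reactant `COC(OC)[C@@H:7]([CH:1]=[CH2:5])[O:4][C:8](C)=[CH2:9]`, the oxygen O4 links the carbon C7, which carries the dimethoxymethyl group and the vinyl unit made of C1 and C5, to the carbon C8, which carries a methyl group and the methylene end C9. The chain C5, C1, C7, O4, C8, C9 therefore holds a double bond at either end and the bond to be broken in its middle. Joining the two methylene ends moves both double bonds inward. C8-O4 rises to a double bond and C7-C1 rises to a double bond. C9-C8 drops to a single bond and C1-C5 drops to a single bond. The product `COC(OC)/[CH:7]=[CH:1]\[CH2:5][CH2:9][C:8](C)=[O:4]` is a methyl ketone whose carbonyl group is built from C8 and O4, while the new alkene lies next to the untouched acetal carbon. At the transition state the reacting atoms form a ring of six atoms in a chair shape.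

How high is the saddle point of this rearrangement, and from which minimum is the height to be counted? An energy needs a convention, and here the level is ωB97M-V/def2-TZVP//B3LYP-D3(BJ)/def2-SVP in the gas phase and the energies are given in electronic energy, unless something else is named; a barrier is counted from the reactant at its lowest located minimum. With that convention the calculation finds a barrier of 33.6 kcal/mol in electronic energy above the reactant at its lowest located minimum at ωB97M-V/def2-TZVP//B3LYP-D3(BJ)/def2-SVP in the gas phase.

The starting point of the count is the next thing to vary. The path that leads back from the saddle point ends in a minimum of its own, and counting from there yields a barrier of 23.2 kcal/mol in electronic energy above the minimum at the reactant end of the path at ωB97M-V/def2-TZVP//B3LYP-D3(BJ)/def2-SVP in the gas phase.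

What do other levels return for the same geometries? Set side by side, the barrier in electronic energy above the reactant at its lowest located minimum in the gas phase, always with the saddle point and the minima on both sides as optimised at B3LYP-D3(BJ)/def2-SVP, comes to 27.4 kcal/mol at B3LYP-D3(BJ)/def2-SVP, 25.3 kcal/mol at B3LYP-D3(BJ)/6-31G(d), 33.8 kcal/mol at ωB97X-D/def2-SVP, 33.5 kcal/mol at ωB97X-D/def2-TZVP and 33.6 kcal/mol at ωB97M-V/def2-TZVP. Each value can also be read as a shift against the level of the geometry. With the other small basis, going from B3LYP-D3(BJ)/def2-SVP to B3LYP-D3(BJ)/6-31G(d)//B3LYP-D3(BJ)/def2-SVP, in electronic energy in the gas phase, lowers the barrier, counted from the reactant at its lowest located minimum, by 2.0 kcal/mol. With a change of functional, going from B3LYP-D3(BJ)/def2-SVP to ωB97X-D/def2-SVP//B3LYP-D3(BJ)/def2-SVP, in electronic energy in the gas phase, raises the barrier, counted from the reactant at its lowest located minimum, by 6.4 kcal/mol. With the triple-zeta basis under that functional, going from B3LYP-D3(BJ)/def2-SVP to ωB97X-D/def2-TZVP//B3LYP-D3(BJ)/def2-SVP, in electronic energy in the gas phase, raises the barrier, counted from the reactant at its lowest located minimum, by 6.2 kcal/mol.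

What does a surrounding medium do to the height? For toluene in the conductor-like model, going from the gas phase to a conductor-like polarizable continuum model of toluene at B3LYP-D3(BJ)/def2-SVP, in electronic energy, moves the barrier, counted from the reactant at its lowest located minimum, by 0.2 kcal/mol, which counts as about the same. In the density-based model of the same solvent, going from the gas phase to the SMD (solvation model based on density) continuum model of toluene at B3LYP-D3(BJ)/def2-SVP, in electronic energy, moves the barrier, counted from the reactant at its lowest located minimum, by 0.9 kcal/mol, which counts as about the same. For acetonitrile, going from the gas phase to a conductor-like polarizable continuum model of acetonitrile at B3LYP-D3(BJ)/def2-SVP, in electronic energy, moves the barrier, counted from the reactant at its lowest located minimum, by 0.4 kcal/mol, which counts as about the same. Finally, going from the gas phase to the SMD (solvation model based on density) continuum model of acetonitrile at B3LYP-D3(BJ)/def2-SVP, in electronic energy, moves the barrier, counted from the reactant at its lowest located minimum, by 0.8 kcal/mol, which counts as about the same.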